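In `O[C:8](O)=[O:6].C[C:5](C)=[C:9](C)C>>C[C:5]1(C)[C:8](O)(O)[O:6][C:9]1(C)C`, how far does the barrier differ between two kinds of calculation, and what should I allow for on a next step of the same sort?

Start with the bonds: C5-C8 and C9-O6 have to be made, C9-C5 drops to a single bond, and C8-O6 drops to a single bond. The steps classed with this one are steps that start from two molecules, taken from a public data set and computed anew; they share one pattern of bonds with it: a carbon-carbon bond forms, a carbon-oxygen bond forms, a carbon-carbon double bond becomes a single bond and a carbon-oxygen double bond becomes a single bond. The sorting looks at the changing bonds and at which of them share an atom, at nothing beyond in the molecules; the members hold up to 10 non-hydrogen atoms.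

Now look at what each partner brings. One molecule is carbonic acid. Its central carbon, C8, is bonded to three oxygens: O6 through the double bond, and the two others as hydroxyl groups. The other molecule is tetramethylethylene, an alkene made of carbon and hydrogen alone. C5 and C9 are the two ends of its double bond, and each end bears two methyl groups and no hydrogen. The two ends are alike as drawn, so it makes no difference to the product which of them is labelled C5. Each alkene carbon takes one end of the carbonyl group: C5 binds the carbon C8, and C9 binds the oxygen O6. At the saddle point the reacting atoms form a ring of four atoms.

Two molecules enter and one leaves, and the product holds every atom of both. It is an oxetane, whose four-membered ring is closed by the new bonds. C8 now bears its two hydroxyl groups beside the ring oxygen O6 and the ring carbon C5, and C5 and C9 are now saturated quaternary carbons.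

On geometries from B3LYP-D3(BJ)/def2-SVP throughout: electronic energies in the gas phase, with barriers from the separated molecules. Between B3LYP-D3(BJ)/def2-SVP and ωB97M-V/def2-TZVP this step's barrier moves by +0.7 kcal/mol: from 52.1 kcal/mol to 52.8 kcal/mol. In its class, 193 steps computed alike, the same change comes to +1.0 kcal/mol in the median and to between -0.5 kcal/mol and +3.1 kcal/mol in eight of ten: this step lies inside that span. Here the allowance outweighs the class's median move, +1.0 kcal/mol; for a next step of this class computed alike, add the class's median to its barrier at B3LYP-D3(BJ)/def2-SVP and allow 2.1 kcal/mol either way for the barrier at ωB97M-V/def2-TZVP: of the steps counted, eight of ten or more bear that out. Left as it stands, this step's 52.1 kcal/mol at B3LYP-D3(BJ)/def2-SVP lies 0.7 kcal/mol from its barrier at ωB97M-V/def2-TZVP; once the median is added the distance is 0.3 kcal/mol (the sum: 53.1 kcal/mol): within the allowance. This step is itself among the 193 steps counted.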